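Student: What happens in this step, and what margin do I keep when I correct the barrier of a further step of its class?

Tutor: Look at which groups sit at the reacting atoms in the drawing: `C[C:7]([CH3:8])=[CH:1]/[CH:3]=[N:4]/c1ccc(C#N)cc1>>C[C:7](=[CH2:8])/[CH:1]=[CH:3]\[NH:4]c1ccc(C#N)cc1`. The step drawn here, read from left to right, is a [1,5] sigmatropic shift of hydrogen from a methyl group, cis to the imine carbon and facing the lone pair of nitrogen, to the nitrogen of a 1-azadiene, giving a dienamine. The reactant is an open chain with two double bonds, C7-C1 and C3-N4, joined through the single bond C1-C3. C7 carries two methyl groups, and C8 is the methyl carbon that holds H8. C1 and C3 each bear one hydrogen. N4 bears a phenyl ring with a cyano group para to the nitrogen, and across C3-N4 that ring stands trans to C1. Two bonds to H8 change: H8-C8 breaks and H8-N4 forms. Along the chain, C8-C7 rises to a double bond, C7-C1 drops to a single bond, C1-C3 rises to a double bond, and C3-N4 drops to a single bond. The product has a methylene end at C8, N4 now bears the former H8 beside the phenyl ring, and C7 and N4 stand cis across the new C1-C3 double bond.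

In this class one molecule passes through the saddle point; level, geometries and harmonic frequencies: B3LYP-D3(BJ)/def2-SVP; an ideal gas, 298.15 K, 1 atm; barriers count from the reactant at its lowest located minimum. A free energy of activation holds more than the electronic barrier: the changes in zero-point energy and thermal enthalpy, and the entropy change times minus the temperature. This step's barrier: 24.9 kcal/mol in electronic energy, 23.1 kcal/mol in free energy; the correction is -1.8 kcal/mol. Four in five of 193 counted steps of the class show a correction from -2.2 kcal/mol to -1.2 kcal/mol, median -1.8 kcal/mol; this step's correction lies inside that range. To estimate a further step of this class, take 1.8 kcal/mol off its electronic barrier and expect to be within 0.6 kcal/mol, as for at least four in five counted steps. Here: 24.9 kcal/mol less 1.8 kcal/mol leaves 23.1 kcal/mol, against 23.1 kcal/mol computed: 0.0 kcal/mol apart, inside the margin.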